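`c1ccc([N+:2]([BH3-:5])=[CH2:4])cc1`

A phenyl ring sits on N2 in `c1ccc([N+:2]([BH3-:5])=[CH2:4])cc1>>c1ccc([N:2]([BH2:5])[CH3:4])cc1`, and N2 also carries B5 and a double bond to the methylene carbon C4. As drawn, from left to right, this step is a hydride shift from boron to carbon in the Lewis adduct of a borane and an imine. The step starts from the Lewis adduct of the borane and the imine, and the B-N bond stays; the saddle point and the path are computed here for that adduct alone, in the gas phase.

What does each reacting atom carry at the start? B5 bears three hydrogens, H5 among them, and a formal negative charge. N2 bears the formal positive charge. C4 bears two hydrogens beside its double bond to N2.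

Which bonds change? The B5-H5 bond breaks, the new H5-C4 bond forms, and C4-N2 drops to a single bond.

What is new in the product? C4 is now the carbon of a methyl group on N2, with H5 as its third hydrogen. B5 bears two hydrogens, and both formal charges are gone.

Counted from the reactant at its lowest located minimum: electronic energies, gas phase, geometries from B3LYP-D3(BJ)/def2-SVP throughout. 26.8 kcal/mol at B3LYP-D3(BJ)/def2-SVP, 27.2 kcal/mol at B3LYP-D3(BJ)/def2-TZVP: this step's barrier moves by +0.4 kcal/mol between the two. Computed alike, 108 steps of its class show a median move of +0.3 kcal/mol; between -0.4 kcal/mol and +0.7 kcal/mol fall eight of ten moves: this step lies inside that span. At +0.3 kcal/mol the class's median move adds little, so the allowance matters most; the class's median added to the barrier at B3LYP-D3(BJ)/def2-SVP estimates the barrier at B3LYP-D3(BJ)/def2-TZVP for a next step computed alike, 0.7 kcal/mol being the allowance: in the class itself that held for eight of ten or more of the steps. Taken as it is, this step's barrier at B3LYP-D3(BJ)/def2-SVP misses the one at B3LYP-D3(BJ)/def2-TZVP by 0.4 kcal/mol; counting the median in, the sum is 27.1 kcal/mol, the distance 0.1 kcal/mol: within the allowance. This step is one of the 108 steps counted.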